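`C[Si](C)(C)/[C:7](=[CH:9]/[C:2](Cl)=[CH2:4])[CH3:5]`

Let us write up what has to happen: H5-C4 has to form and H5-C5 has to break, and the whole step, as drawn, is `C[Si](C)(C)/[C:7](=[CH:9]/[C:2](Cl)=[CH2:4])[CH3:5]>>C[Si](C)(C)[C:7](/[CH:9]=[C:2](/Cl)[CH3:4])=[CH2:5]`. The step drawn here, read from left to right, is a [1,5]-sigmatropic hydrogen shift.

Let us read the left side slowly. C5 is a methyl carbon, and it carries H5. It hangs on C7, and C7 also carries the trimethylsilyl group and is double-bonded to C9. C9 is joined by a single bond to C2, C2 carries the chlorine, and C2 is double-bonded to the methylene end C4. Now the right side. C4 has become a methyl carbon on C2, holding the former H5, and C5 is a methylene end on C7. The silicon and the chlorine stay on the atoms that carry them on the left, the three methyl groups on silicon stay as they are, and C9 carries one hydrogen on both sides. So the double bonds have to move as well as the hydrogen. C5-C7 rises to a double bond, and so does C9-C2. C7-C9 drops to a single bond, and so does C2-C4. The atoms involved form a chain: C5, C7, C9, C2, C4, with H5 passing from one end of the chain to the other.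

Two conventions go on the board now. Unless the sentence names something else, read every energy as electronic energy at B3LYP-D3(BJ)/def2-SVP in the gas phase and every barrier as measured from the minimum at the reactant end of the path. In the same way, the bond orders are of Wiberg's kind, in the IAO basis and the charges are IAO charges.

With that settled, we put our eyes on H5 and its two carbons, C5 and C4. 26% of the way along the stretch of the path in which the bonds change, the electronic energy at B3LYP-D3(BJ)/def2-SVP in the gas phase lies 22.4 kcal/mol above the minimum at the reactant end of the path; H5-C4 measures 1.77 Å (bond order 0.13), H5-C5 measures 1.14 Å (0.81).

Where does the transition state lie? The transition state lies at 48% of the stretch of the path in which the bonds change.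

And how high does it stand? Here the calculation finds a barrier that comes to 32.2 kcal/mol in electronic energy above the minimum at the reactant end of the path at B3LYP-D3(BJ)/def2-SVP in the gas phase. Beside it stands a barrier that comes to 36.6 kcal/mol in electronic energy above the minimum at the reactant end of the path at ωB97M-V/def2-TZVP//B3LYP-D3(BJ)/def2-SVP in the gas phase.

How far have the two changing bonds travelled at the transition state? The two forming and breaking bonds have made 50% of their change in bond order at the transition state, on average: by that measure (under 40% early, over 60% late) it is central; where it lies on the way, in per cent of the stretch, is another measure. Along the path the bonds change in one stage.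

We go on to H5 and C4 once more, and to C5, which H5 is leaving. 98% of the way along the stretch of the path in which the bonds change, the electronic energy at B3LYP-D3(BJ)/def2-SVP in the gas phase lies 13.8 kcal/mol above the minimum at the reactant end of the path; H5-C4 measures 1.11 Å (bond order 0.89), H5-C5 measures 2.07 Å (0.05).

At 98% of that stretch the path is not yet at its end: the energy there lies 15.0 kcal/mol above the minimum at the product end of the path. For the whole step, the calculation gives a -1.2 kcal/mol reaction energy in electronic energy between the minima at the two ends of the path at B3LYP-D3(BJ)/def2-SVP in the gas phase.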